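`O=c1o[cH:9][cH:8][cH:1][c:7]1C(F)(F)F.O=[N+]([O-])c1ccc([C:6]#[CH:2])cc1>>O=C1O[C@H:9]2[CH:8]=[CH:1][C@:7]1(C(F)(F)F)[C:6](c1ccc([N+](=O)[O-])cc1)=[CH:2]2`

`O=c1o[cH:9][cH:8][cH:1][c:7]1C(F)(F)F.[CH:6]#[CH:2]>>O=C1O[C@H:9]2[CH:8]=[CH:1][C@:7]1(C(F)(F)F)[CH:6]=[CH:2]2`

One class holds both reactions shown: taken from left to right as drawn, either one is a Diels-Alder reaction of a 2-pyrone with an alkyne.

Same in both: the left-hand side is two molecules, the pyrone and an alkyne, and the pyrone is one and the same molecule. Its ring runs C7, C1, C8, C9, then the ring oxygen and the carbonyl carbon, with the trifluoromethyl group on C7. The alkyne has C6 triple-bonded to C2, with a hydrogen on C2. The right-hand side is one bicyclic molecule.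

Two bonds form, alike for the 4-nitrophenyl member and the hydrogen member: C7-C6 and C9-C2. Nothing breaks as drawn. Reading the pyrone with alternating bonds, C7-C1 drops to a single bond, C8-C9 drops to a single bond, and C1-C8 rises to a double bond. C6-C2, triple on the left-hand side, is a double bond on the right-hand side.

The one changed group stands on C6. In the 4-nitrophenyl member it is a benzene ring joined to C6, and its nitro group stands further off, on the ring carbon opposite the point of attachment. In the hydrogen member it is a plain hydrogen. On both sides of each reaction the group is on C6 itself, an atom whose bonds change. On the right-hand side C6 is bonded to C7, the carbon with the trifluoromethyl group.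

Neither the level nor the medium changes: each number is a reaction energy at B3LYP-D3(BJ)/def2-SVP in the gas phase; one definition serves both members: right-hand side less left-hand side, taken between the separate, relaxed molecules of the two sides; reactants and products keep the structures optimised at B3LYP-D3(BJ)/def2-SVP, where their harmonic frequencies are computed as well; which member has the lower, that is the more negative, reaction energy is said only for differences above 1.0 kcal/mol; each free energy is that of ideal gases at 1 atm and 298.15 K; a product that is one molecule has less free motion than the two reactants had, and only the free energy counts that loss of entropy.

The reaction energies in electronic energy are -33.6 kcal/mol (the 4-nitrophenyl member) and -38.8 kcal/mol (the hydrogen member): the hydrogen member is lower in reaction energy by 5.2 kcal/mol.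

The 4-nitrophenyl member's reaction energy in free energy amounts to -16.2 kcal/mol, the hydrogen member's to -22.6 kcal/mol: a difference of 6.4 kcal/mol, and the hydrogen member lies lower.

The difference, the hydrogen member's reaction energy less the 4-nitrophenyl member's, is itself a reaction energy: that of a formal exchange, the hydrogen member's reaction run forwards and the 4-nitrophenyl member's run backwards.

From electronic energy to free energy, +17.4 kcal/mol is the shift of the 4-nitrophenyl member's reaction energy and +16.2 kcal/mol that of the hydrogen member's; the difference was -5.2 kcal/mol and becomes -6.4 kcal/mol: a change of 1.2 kcal/mol.

For 533 pairs from 315 reactions of the class, by size, reaction energies shift by 17.9 kcal/mol in the median and differences change by 0.6 kcal/mol; eight in ten differences change by no more than 1.9 kcal/mol; a lower member can be named in electronic energy in 414 pairs: in free energy the same member is lower in 359, the other in 2, and the call is too close in 53; that count includes this pair.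

For one more pair from the class, take the difference as it stands in electronic energy and use that value in free energy: eight pairs out of ten stay within 1.9 kcal/mol; the lower member stays the lower in 359 of 414 pairs that can be ranked; one reaction energy alone shifts by 17.9 kcal/mol in the median, at least double the 0.6 kcal/mol of a difference; whether the harmonic treatment is right in itself, these counts do not say.

For this pair the rule is off by 1.2 kcal/mol, a miss within the 1.9 kcal/mol that covers eight pairs in ten; the hydrogen member stays the lower member, in electronic energy and in free energy.

How often such an estimate holds was counted on some computed cases of the class; for further cases it may hold less often.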